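`[H]/N=[CH:5]\[C@H:8](C)[C@H:6](C)[OH:4]`

Bonds to track, by label: C5-O4, C8-C5, C6-O4 and C6-C8, in `[H]/N=[CH:5]\[C@H:8](C)[C@H:6](C)[OH:4]>>C/[CH:6]=[CH:8]\C.[H]/N=[CH:5]\[OH:4]`. What changes in this step is this: a carbon-oxygen bond forms, a carbon-carbon bond breaks, a carbon-oxygen bond breaks and a carbon-carbon single bond becomes a double bond; the class of this step holds steps that start from one molecule, taken from two public data sets and computed anew, that share one pattern of such changes with it. The class takes in which changing bonds share an atom and leaves out all else in a structure; in size the members go up to 10 non-hydrogen atoms. The reactant is one open chain with three labelled carbons in it. C5 is the imine carbon: it bears one hydrogen, has a double bond to an N-H nitrogen, and is attached to C8. C8 carries a methyl group and one hydrogen and is drawn as a stereocentre. C6, the next carbon along, carries a methyl group, one hydrogen and the hydroxyl oxygen O4, and is drawn as a stereocentre as well. O4 and C5 share no bond in the reactant; they sit on the neighbouring carbons C6 and C8. O4 changes carbon: C5-O4 forms and C6-O4 breaks. C8-C5 breaks too, which cuts the chain in two, and C6-C8 rises to a double bond. At the saddle point C5, O4, C6 and C8 form a ring of four atoms. Two molecules come out. One is an alkene with its new double bond between C6 and C8, each now bearing one methyl group and one hydrogen, the methyl groups drawn cis. In the other, C5 now bears the hydroxyl oxygen O4. Both barriers count from the minimum at the reactant end of the path, at B3LYP-D3(BJ)/def2-SVP in the gas phase, with geometries and harmonic frequencies of that level; in this class one molecule passes through the saddle point. At absolute zero the vibrations still hold energy, the zero-point energy; its change up to the saddle point corrects the electronic barrier. For this step the calculation gives 72.0 kcal/mol in electronic energy and 69.2 kcal/mol with zero-point energy: its correction is -2.8 kcal/mol. 325 of this class's steps give a median correction of -3.1 kcal/mol; their middle four fifths span -4.3 kcal/mol to -2.0 kcal/mol; the step told here lies inside that range. With 3.1 kcal/mol taken off, the electronic barrier met the barrier with zero-point energy within 1.2 kcal/mol in at least four of five counted steps; the same serves for a further step of the class. The rule's answer for this step is 68.9 kcal/mol, the calculated barrier 69.2 kcal/mol; they part by 0.3 kcal/mol: inside the margin.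

How often such an estimate holds was counted on some computed cases of the class; for further cases it may hold less often.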